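Notes to self on this step, starting from the drawings. The whole reaction is `[H]/[N:9]=[CH:3]\C.N[N:1]([NH2:5])[NH2:2]>>C[C-:3]=[NH2+:9].[NH3:2].[H]/[N:5]=[N:1]\N`. The imine `[H]/[N:9]=[CH:3]\C` has a methyl group and H3 on C3, and one hydrogen on N9. The other reactant, `N[N:1]([NH2:5])[NH2:2]`, is a central nitrogen N1 carrying three amino groups. One of these is N2, a second is N5 with H5 on it, and the third takes no part. The products are `C[C-]=[NH2+]`, ammonia `N` and `[H]/N=N\N`.

Bookkeeping of the bonds. H3-N2 forms and N9-H5 forms. C3-H3 breaks, N1-N2 breaks and N5-H5 breaks. N1-N5 rises to a double bond. So two hydrogens travel in opposite directions between the reactants while N2 leaves as ammonia, and the reacting atoms make a ring of seven atoms at the transition state. As drawn, the carbon product has a formal negative charge on C3 and a formal positive charge on N9.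

What would one expect from the structures alone? The forecaster reasoned that N9 accepts a hydrogen readily and that N5 gives up H5 easily, since the growing nitrogen-nitrogen double bond should pay for the loss. It therefore expected N5-H5 to change before H3-N2. The forecaster argued that H3 should become acidic enough for N2 only once N9 carries added positive character. The forecaster thought that this removal would be tied to the lengthening of N1-N2. From that sequence it expected a path in two stages through a single transition state. The forecaster judged that cleaving the bond from carbon to hydrogen, losing a nitrogen-nitrogen single bond and separating charge should cost a lot before the products pay anything back. It thus expected a late transition state and a large barrier.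

Now along the path. Conventions: barriers are counted from the complex of the two partners; unless something else is named they are given in electronic energy, in the gas phase, at B3LYP-D3(BJ)/def2-SVP. Also, the charges are IAO charges and the bond orders are of Wiberg's kind, in the IAO basis.

At a point near the reactant end, the thing to look at is how each of the five bonds stands beside the energy: at 24% of the stretch of the path in which the bonds change the electronic energy at B3LYP-D3(BJ)/def2-SVP in the gas phase is 19.6 kcal/mol above the complex of the two partners, with H3-N2 at 1.93 Å (bond order 0.08), N9-H5 at 1.71 Å (0.15), C3-H3 at 1.11 Å (0.84), N1-N2 at 1.88 Å (0.69), N5-H5 at 1.04 Å (0.76).

Where does the top lie? The calculation says that the transition state comes at 61% of the stretch of the path in which the bonds change. On the position: the blind forecast that the transition state would be late does not hold: judged by how far the bond changes have come, the transition state is central.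

How high is it? The calculation gives a barrier of 38.5 kcal/mol in electronic energy above the complex of the two partners at B3LYP-D3(BJ)/def2-SVP in the gas phase. Right beside it, the second level gives a barrier of 47.3 kcal/mol in electronic energy above the complex of the two partners at ωB97M-V/def2-TZVP//B3LYP-D3(BJ)/def2-SVP in the gas phase. On the height: the blind forecast of 48.0 kcal/mol for the barrier in electronic energy above the complex of the two partners at B3LYP-D3(BJ)/def2-SVP in the gas phase came out 9.5 kcal/mol too high.

Past the top, look again at the same five bonds, and especially at where H3 and H5 now sit: at 75% of the stretch of the path in which the bonds change the electronic energy at B3LYP-D3(BJ)/def2-SVP in the gas phase is 24.0 kcal/mol above the complex of the two partners, with H3-N2 at 1.05 Å (bond order 0.73), N9-H5 at 1.06 Å (0.72), C3-H3 at 1.70 Å (0.20), N1-N2 at 2.35 Å (0.10), N5-H5 at 1.60 Å (0.18).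

Do the bonds move as pairs? For the hydrogen that travels from carbon to the leaving nitrogen, along the path H3-N2 and C3-H3 change together. For the other hydrogen, along the path N9-H5 and N5-H5 change together.

On the sequence: the blind forecast that N5-H5 would change before H3-N2 along the path stays open: the calculation does not settle it. On the shape of the path: the forecast that the path would run in two stages does not hold: the path runs in one stage.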